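Let us start with what the forecaster had on its board: the structures, the bonds that change, the level, the medium and the question, and not one number of the calculation. We draw the same thing here: `C[C:8]1(C)[S:2][CH:1]=[CH:3][CH:6]=[C:7]1C1CC1>>C[C:8](C)=[C:7](C1CC1)/[CH:6]=[CH:3]\[CH:1]=[S:2]`

As drawn, from left to right, this step is a six-electron ring opening of a 2H-thiopyran, in which the bond from sulfur to the saturated ring carbon breaks, to an open-chain thiocarbonyl compound with a cis middle double bond.

Read off the drawing, the ring holds six atoms, in the order S2, C1, C3, C6, C7 and C8. C8 is the saturated carbon and carries two methyl groups, and C7 carries a cyclopropyl group. Going from left to right, S2-C8 breaks. S2-C1, C8-C7 and C6-C3 each rise to a double bond, while C7-C6 and C3-C1 each drop to a single bond. We want three things from this drawing: how high the climb is, how long S2-C8 has become at the top, and whether the top looks like the ring or like the open chain.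

The forecaster reasoned that the two methyl groups would weaken S2-C8 as a tertiary carbon-sulfur bond and should favour the new alkene at C7 and C8. The cyclopropyl group on C7 should conjugate with the new double bond and would help a little more. All of that was expected to lower the barrier. On the other side the forecaster argued that the carbon-sulfur double bond of the product would be a weak pi bond with poor overlap, so the open form should lie above the closed ring. It reasoned that an opening that costs energy would have a transition state close to the product, with S2-C8 already long and the thiocarbonyl largely formed. To the forecaster the transition state should therefore be late. The forecaster judged the barrier by balancing the weak tertiary bond against the poor thiocarbonyl. It guessed the stretched length of S2-C8 from that same late transition state.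

Now we turn to the calculation. Before we write any energy on the board, one convention: unless something else is named, an energy here is an electronic energy at PBE0-D3(BJ)/def2-TZVP on geometries from B3LYP-D3(BJ)/def2-SVP in the gas phase and a barrier is counted from the reactant at its lowest located minimum.

We take the height of the step next. The calculation arrives at a barrier of 29.2 kcal/mol above the reactant at its lowest located minimum, in electronic energy at PBE0-D3(BJ)/def2-TZVP//B3LYP-D3(BJ)/def2-SVP in the gas phase. The blind forecast of 30.0 kcal/mol for the barrier in electronic energy above the reactant at its lowest located minimum at PBE0-D3(BJ)/def2-TZVP//B3LYP-D3(BJ)/def2-SVP in the gas phase came out 0.8 kcal/mol too high, which counts as a hit.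

For the far end of the step we write down a reaction energy that comes to 21.1 kcal/mol between the reactant and the product, each at its lowest located minimum, in electronic energy at PBE0-D3(BJ)/def2-TZVP//B3LYP-D3(BJ)/def2-SVP in the gas phase.

Now the breaking bond itself. We begin from S2-C8 measuring 1.86 Å at the reactant end of the path and reach S2-C8 measuring 2.68 Å at the transition state. The forecast of 2.40 Å for S2-C8 came out 0.28 Å too short.

How far has each bond come? For that we fix one scale: bond orders are Wiberg bond orders in the IAO basis and charges are IAO charges, at B3LYP-D3(BJ)/def2-SVP.

The two atoms of the breaking bond are the place to begin. Sulfur carries a charge of 0.16 e on S2 at the reactant end of the path, then a charge of -0.08 e on S2 at the transition state. On the saturated carbon we find a charge of -0.01 e on C8 at the reactant end of the path, then a charge of 0.12 e on C8 at the transition state.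

The breaking bond itself shows an S2-C8 bond order of 0.26, and S2-C8 stands at 76% of its change in bond order. Around the ring we find an S2-C1 bond order of 1.57, a C8-C7 bond order of 1.44 and a C6-C3 bond order of 1.46. The remaining two ring bonds stand at a C7-C6 bond order of 1.32 and a C3-C1 bond order of 1.36.

Along the path the bonds change in one stage. As for the look of the top of the climb, the blind forecast that the transition state would be late holds: the transition state is late.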